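The reaction as drawn, `C[C:2](C)([CH:7]=O)[CH2:3][CH3:1]>>C[C:2](C)=[CH2:3].O=[CH:7][CH3:1]`, starts from an open-chain aldehyde in which a formyl group and an ethyl group sit on the same quaternary carbon, C2, with two methyl groups on that carbon as well. A carbon-carbon bond forms, two carbon-carbon bonds break and a carbon-carbon single bond becomes a double bond: this pattern the step shares with the other members of its class, steps that start from one molecule, all from two public data sets, all recomputed at one level. For the class it counts which bonds change and which of them share an atom, nothing else in the molecule; no member has more than 10 non-hydrogen atoms. Among the reacting atoms, C7 is the formyl carbon, double-bonded to oxygen, bearing one hydrogen and bonded to C2. C2 carries no hydrogen: its four bonds go to C7, to C3 and to the two methyl groups. C3 is the methylene carbon of the ethyl group, with two hydrogens, and C1 is the methyl carbon at the end of that group, with three. The four reacting atoms are carbons in one chain, C7, C2, C3, C1, whose two ends are the atoms that become bonded. At the saddle point these atoms make up a ring of four atoms. C2-C7 breaks and C3-C1 breaks, which divides the carbon skeleton into two molecules. C1-C7 forms, and the product is acetaldehyde, `[CH3:1][CH:7]=O`, where C7 now bears C1 as its methyl group. C2-C3 rises to a double bond, and the other product is isobutene, `[CH2:3]=[C:2](C)C`, where C3 is a methylene end and C2 bears the two methyl groups. Measured from the minimum at the reactant end of the path, the two barriers share one level, B3LYP-D3(BJ)/def2-SVP, which also gave geometries and harmonic frequencies; the gas counts as ideal, 1 atm, 298.15 K; in this class one molecule passes through the saddle point. A free energy of activation holds more than the electronic barrier: the changes in zero-point energy and thermal enthalpy, and the entropy change times minus the temperature. A correction of -2.2 kcal/mol leads from this step's barrier of 90.3 kcal/mol in electronic energy to 88.1 kcal/mol in free energy. Counted over 406 of the class's steps, the correction has a median of -2.1 kcal/mol; the middle four fifths reach from -3.5 kcal/mol to -1.0 kcal/mol; the step told here lies inside that range. The rule to carry over: electronic barrier less 2.1 kcal/mol gives the barrier in free energy, within 1.4 kcal/mol for at least four in five counted steps. Applied here the rule yields 88.2 kcal/mol, the calculation 88.1 kcal/mol; that leaves 0.1 kcal/mol, which is inside the margin.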